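We start with what the forecaster could see: the two structures, the bonds that change, the level and the medium. It could see no number from the calculation. Let us put the step on the board: `C[C:6]1=[N+:5]([O-:3])CCC1.CC[C:9]#[C:8]C>>CC[C:9]1=[C:8](C)[C@@:6]2(C)CCC[N:5]2[O:3]1`. The step drawn here, read from left to right, is a 1,3-dipolar cycloaddition of a nitrone to an alkyne. Partner A is `C[C:6]1=[N+:5]([O-:3])CCC1`, which bears O3, N5 and C6, and partner B is `C[C:8]#[C:9]CC`, which bears C8 and C9.

Let us read the drawing slowly. In partner A a five-membered ring holds N5 and C6, joined by a double bond. N5 carries the positive charge, O3 the negative one, and C6 a methyl group. In partner B the triple bond runs between C8, with its methyl group, and C9, with its ethyl group. Two bonds form, C6-C8 and O3-C9. C6-N5 drops to a single bond, and C8-C9 is drawn as a double bond in the product. A new five-membered ring closes onto the old one.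

Now for the forecast. The forecaster reasoned that the alkyne would have no substituent to lower either frontier-orbital gap. It expected the extra substitution to push the barrier up a little. The forecaster guessed a figure for the barrier on those grounds. The forecaster mistakenly assumed that C6 would be the nucleophilic terminus toward the alkyne, though in a nitrone that terminus is the oxygen. It thought that the carbon-carbon bond would have the larger orbital overlap at this stage. It expected the carbon-oxygen bond to trail slightly. The load of substituents on C6 and C8 should keep the carbon-carbon distance from becoming very short. The forecaster guessed a length for each of the two forming bonds. It pictured both bonds as still long and an alkyne that would have only begun to bend. It concluded that the transition state would lie in the middle of the path.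

We turn to the calculation. It locates a saddle point with a single imaginary frequency of 401i cm-1, and the path runs in one stage. Take the carbon end of the new ring, where the optimised structure has C6-C8 at 2.21 Å at the transition state. The forecast of 2.25 Å for C6-C8 proved 0.04 Å too long, which counts as a hit. At the oxygen end we find O3-C9 at 2.08 Å. The forecast of 2.30 Å for O3-C9 proved 0.22 Å too long. For scale, the path ends with C6-C8 at 1.52 Å at the product end of the path and O3-C9 at 1.37 Å.

How far have the bonds come? Bond orders are Wiberg bond orders in the IAO basis, at B3LYP-D3(BJ)/def2-SVP. The new bonds show a C6-C8 bond order of 0.33 at the transition state and an O3-C9 bond order of 0.32. In the old framework we read a C6-N5 bond order of 1.32, a C8-C9 bond order of 2.40 and an N5-O3 bond order of 1.21. C6-C8 makes up 59% of the stretching of the two forming bonds in the imaginary mode, and O3-C9 makes up 41% of the stretching of the two forming bonds in the imaginary mode. C6-C8 stands at 34% of its change in bond order at the transition state, and O3-C9 stands at 31% of its change in bond order. On average the two forming bonds stand at 32% of their change in bond order. The blind forecast that the transition state would be central does not hold: the transition state is early.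

Energies come last, and we fix one convention for them: unless something else is named, barriers are counted from the separated molecules and given in electronic energy with zero-point energy, in the gas phase, at ωB97M-V/def2-TZVP//B3LYP-D3(BJ)/def2-SVP. For the step as a whole the calculation puts down a -42.8 kcal/mol reaction energy in electronic energy with zero-point energy between the separate, relaxed molecules of the two sides at ωB97M-V/def2-TZVP//B3LYP-D3(BJ)/def2-SVP in the gas phase. What do the two partners pay to reach the saddle-point geometry? The electronic distortion energy of partner B at B3LYP-D3(BJ)/def2-SVP in the gas phase, 13.5 kcal/mol, is smaller than that of partner A, 16.3 kcal/mol. Against that stands an electronic interaction energy of -18.0 kcal/mol between the two distorted partners at the transition state at B3LYP-D3(BJ)/def2-SVP in the gas phase. On the board, the 16.3 kcal/mol of electronic energy to distort partner A, the 13.5 kcal/mol of electronic energy to distort partner B and the electronic interaction energy of -18.0 kcal/mol between them add up to the barrier of 11.8 kcal/mol in electronic energy above the separated molecules at B3LYP-D3(BJ)/def2-SVP in the gas phase. We come to the height of the barrier itself: the barrier in electronic energy with zero-point energy above the separated molecules in the gas phase, always with the saddle point and the minima on both sides as optimised at B3LYP-D3(BJ)/def2-SVP, comes to 13.1 kcal/mol at B3LYP-D3(BJ)/def2-SVP, 22.7 kcal/mol at B3LYP/6-31G(d), 12.3 kcal/mol at PBE0-D3(BJ)/def2-SVP, 16.8 kcal/mol at PBE0-D3(BJ)/def2-TZVP and 17.6 kcal/mol at ωB97M-V/def2-TZVP. The blind forecast of 18.0 kcal/mol for the barrier in electronic energy with zero-point energy above the separated molecules at ωB97M-V/def2-TZVP//B3LYP-D3(BJ)/def2-SVP in the gas phase proved 0.4 kcal/mol too high, which counts as a hit.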